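What is the barrier of the step `COc1cccc([SiH2:3][CH2:1][C:2]#[N:8])c1>>COc1cccc([SiH2:3][N:8]=[C:2]=[CH2:1])c1`, and how does its number depend on the kind of energy, the level of theory and the medium?

Si3-N8 has to form and Si3-C1 has to break. Silicon starts on the methylene carbon C1 and ends on the nitrogen N8, still carrying its two hydrogens and the methoxy-substituted aryl ring, which is drawn alike on both sides. C1-C2, a single bond in the reactant, is a double bond in the product, and C2-N8, a triple bond in the reactant, is a double bond in the product. As drawn, from left to right, this step is a 1,3 shift of silicon from carbon to nitrogen in alpha-silyl nitriles.

How high does the saddle point between these two structures stand? Does that height stay one number once zero-point energy, thermal terms, low modes and the standard state enter? What do other levels give on the same geometries, and what happens with a continuum solvent around the molecule?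

For the answer, barriers are counted from the reactant at its lowest located minimum; unless something else is named they are given in electronic energy, in the gas phase, at ωB97M-V/def2-TZVP//B3LYP-D3(BJ)/def2-SVP. On that footing the calculation finds a barrier of 52.5 kcal/mol at ωB97M-V/def2-TZVP//B3LYP-D3(BJ)/def2-SVP in the gas phase, in electronic energy, above the reactant at its lowest located minimum. This is the reference value for everything that comes next.

The kind of energy is the first thing to vary. Zero-point energy enters first, and the step then shows a barrier of 51.0 kcal/mol at ωB97M-V/def2-TZVP//B3LYP-D3(BJ)/def2-SVP in the gas phase, in electronic energy with zero-point energy, above the reactant at its lowest located minimum. The enthalpy of activation is the enthalpy difference between the transition state and the reactant, which is the electronic energy difference with the vibrational, rotational and translational heat terms included. In these terms the step shows a barrier of 50.8 kcal/mol at ωB97M-V/def2-TZVP//B3LYP-D3(BJ)/def2-SVP in the gas phase, in enthalpy, above the reactant at its lowest located minimum. Free energy comes next, as a barrier of 51.3 kcal/mol at ωB97M-V/def2-TZVP//B3LYP-D3(BJ)/def2-SVP in the gas phase, in free energy (harmonic, 1 atm), above the reactant at its lowest located minimum. Treating the low modes differently gives a barrier of 51.3 kcal/mol at ωB97M-V/def2-TZVP//B3LYP-D3(BJ)/def2-SVP in the gas phase, in free energy (low modes after Grimme, 1 atm), above the reactant at its lowest located minimum. Changing the standard state gives a barrier of 51.3 kcal/mol at ωB97M-V/def2-TZVP//B3LYP-D3(BJ)/def2-SVP in the gas phase, in free energy (harmonic, 1 M), above the reactant at its lowest located minimum. With both changes in place, the step shows a barrier of 51.3 kcal/mol at ωB97M-V/def2-TZVP//B3LYP-D3(BJ)/def2-SVP in the gas phase, in free energy (low modes after Grimme, 1 M), above the reactant at its lowest located minimum.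

The geometries now stay fixed while the level varies. The barrier in electronic energy above the reactant at its lowest located minimum in the gas phase, always with the saddle point and the minima on both sides as optimised at B3LYP-D3(BJ)/def2-SVP, comes to 55.9 kcal/mol at B3LYP-D3(BJ)/def2-SVP, 52.9 kcal/mol at B3LYP-D3(BJ)/def2-TZVP, 53.8 kcal/mol at M06-2X/6-31G(d), 57.0 kcal/mol at ωB97X-D/6-311+G(d,p) and 52.5 kcal/mol at ωB97M-V/def2-TZVP. Set against the geometry's own level, from B3LYP-D3(BJ)/def2-SVP to B3LYP-D3(BJ)/def2-TZVP//B3LYP-D3(BJ)/def2-SVP the barrier, counted from the reactant at its lowest located minimum, falls by 3.0 kcal/mol; both barriers are in electronic energy in the gas phase. A second comparison: from B3LYP-D3(BJ)/def2-SVP to M06-2X/6-31G(d)//B3LYP-D3(BJ)/def2-SVP the barrier, counted from the reactant at its lowest located minimum, falls by 2.1 kcal/mol; both barriers are in electronic energy in the gas phase. A third comparison: from B3LYP-D3(BJ)/def2-SVP to ωB97X-D/6-311+G(d,p)//B3LYP-D3(BJ)/def2-SVP the barrier, counted from the reactant at its lowest located minimum, rises by 1.1 kcal/mol; both barriers are in electronic energy in the gas phase.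

Continuum solvent comes last. At B3LYP-D3(BJ)/def2-SVP, in electronic energy, a conductor-like polarizable continuum model of acetonitrile in place of the gas phase raises the barrier, counted from the reactant at its lowest located minimum, by 1.3 kcal/mol. With the second model of that solvent, at B3LYP-D3(BJ)/def2-SVP, in electronic energy, the SMD (solvation model based on density) continuum model of acetonitrile in place of the gas phase raises the barrier, counted from the reactant at its lowest located minimum, by 1.5 kcal/mol. Moving to the other solvent, at B3LYP-D3(BJ)/def2-SVP, in electronic energy, a conductor-like polarizable continuum model of toluene in place of the gas phase moves the barrier, counted from the reactant at its lowest located minimum, by 0.7 kcal/mol, which counts as about the same. For its second model, at B3LYP-D3(BJ)/def2-SVP, in electronic energy, the SMD (solvation model based on density) continuum model of toluene in place of the gas phase moves the barrier, counted from the reactant at its lowest located minimum, by 0.7 kcal/mol, which counts as about the same.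

What remains is where the step leads. The step closes with an 8.1 kcal/mol reaction energy at B3LYP-D3(BJ)/def2-SVP in the gas phase, in electronic energy, between the minima at the two ends of the path. It also carries a 9.6 kcal/mol reaction energy at ωB97M-V/def2-TZVP//B3LYP-D3(BJ)/def2-SVP in the gas phase, in electronic energy, between the minima at the two ends of the path.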